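`C[Si](C)(C)O[C:7]1=[CH:8][CH:3]=[CH:1]C1.N#C[C:2]#[CH:5]`

C7-C2 and C1-C5 are the two bonds that have to be made in `C[Si](C)(C)O[C:7]1=[CH:8][CH:3]=[CH:1]C1.N#C[C:2]#[CH:5]>>C[Si](C)(C)O[C@:7]12C[C@H:1]([CH:3]=[CH:8]1)[CH:5]=[C:2]2C#N`. C7-C8 and C3-C1 drop to single bonds, C8-C3 rises to a double bond, and the triple bond C2-C5 becomes a double bond. C7 carries the trimethylsilyloxy group, C2 carries the cyano group, and the ring methylene links C1 and C7 on both sides of the arrow. At the transition state the reacting atoms form a ring of six atoms.

The step drawn here, read from left to right, is a Diels-Alder reaction with an alkyne as the dienophile.

How high is the saddle point of this step, in which kind of energy, and counted from where? What follows is electronic energy at ωB97M-V/def2-TZVP on geometries from B3LYP-D3(BJ)/def2-SVP in the gas phase, with each barrier counted from the separated molecules, wherever nothing else is named. The climb from the two free partners comes out as a barrier of 11.7 kcal/mol in electronic energy above the separated molecules at ωB97M-V/def2-TZVP//B3LYP-D3(BJ)/def2-SVP in the gas phase.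

What happens to that figure as the kind of energy changes? Zero-point energy comes in first, and the calculation has a barrier of 13.2 kcal/mol in electronic energy with zero-point energy above the separated molecules at ωB97M-V/def2-TZVP//B3LYP-D3(BJ)/def2-SVP in the gas phase. Enthalpy is the next kind, with a barrier of 12.3 kcal/mol in enthalpy above the separated molecules at ωB97M-V/def2-TZVP//B3LYP-D3(BJ)/def2-SVP in the gas phase. The same saddle point then stands at a barrier of 25.2 kcal/mol in free energy (harmonic, 1 atm) above the separated molecules at ωB97M-V/def2-TZVP//B3LYP-D3(BJ)/def2-SVP in the gas phase.

And the soft vibrations? The treatment of low modes after Grimme gives each vibration an entropy between that of a harmonic oscillator and that of a free rotor, the softer the vibration the closer to the rotor, while zero-point energy and enthalpy stay harmonic. This treatment yields a barrier of 25.4 kcal/mol in free energy (low modes after Grimme, 1 atm) above the separated molecules at ωB97M-V/def2-TZVP//B3LYP-D3(BJ)/def2-SVP in the gas phase.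

What does the standard state do? With the other standard state, the same treatment yields a barrier of 23.5 kcal/mol in free energy (low modes after Grimme, 1 M) above the separated molecules at ωB97M-V/def2-TZVP//B3LYP-D3(BJ)/def2-SVP in the gas phase.

Does the count have to begin at the separated molecules? The two partners also form a complex, and that minimum is a starting point of its own. From there the path shows a barrier of 16.5 kcal/mol in electronic energy above the complex of the two partners at ωB97M-V/def2-TZVP//B3LYP-D3(BJ)/def2-SVP in the gas phase. The free energy from that zero appears as a barrier of 18.8 kcal/mol in free energy (low modes after Grimme, 1 M) above the complex of the two partners at ωB97M-V/def2-TZVP//B3LYP-D3(BJ)/def2-SVP in the gas phase. Counted from the complex of the two partners the barrier in electronic energy at B3LYP-D3(BJ)/def2-SVP in the gas phase is 7.6 kcal/mol higher than counted from the separated molecules. One caution: in a basis of this size each partner borrows the other's basis functions once the two are close, which lowers the complex and the transition state by a few kcal/mol against the separated molecules (basis-set superposition).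

Where does the step lead, once both new bonds stand?

The step has a -29.1 kcal/mol reaction energy in electronic energy between the minima at the two ends of the path at B3LYP-D3(BJ)/def2-SVP in the gas phase.

It has a -33.9 kcal/mol reaction energy in electronic energy between the minima at the two ends of the path at ωB97M-V/def2-TZVP//B3LYP-D3(BJ)/def2-SVP in the gas phase.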